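`CN(C)[C:2](=O)[CH:4]1[CH2:1][CH2:7][N:8]([C:5](CCC(=O)N(CC(C)(C)C)c2ccc(Cl)cc2[C@@H](O)c2ccccc2Cl)=[O:3])[CH2:9][CH2:6]1`

The part that moves is the ring C1-C7-N8-C9-C6-C4, shown here within the whole molecule: `CN(C)[C:2](=O)[CH:4]1[CH2:1][CH2:7][N:8]([C:5](CCC(=O)N(CC(C)(C)C)c2ccc(Cl)cc2[C@@H](O)c2ccccc2Cl)=[O:3])[CH2:9][CH2:6]1`. No bond forms or breaks: this is a piperidine ring passing out of its chair. N8 carries the acyl carbon C5, with O3 on it, and C4, on the opposite corner, carries the dimethylamide carbonyl C2. The chain on C5 leads to a second amide, whose aryl ring bears a chlorine and a hydroxyl-carrying benzylic carbon. The source of both geometries and energies is OrbMol v2, which is a neural network potential. In the chair, C2 on C4 is equatorial. A chair lies at the start and a boat-like form at the end.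

The forecaster looked first at N8, which carries an acyl group and therefore seemed almost flat and conjugated with C5 and O3. That flattened corner, the forecaster reasoned, already removed part of the torsional cost of passing through the half-chair region, which put the barrier a little below that of plain cyclohexane, while the strain between the acyl substituents and the neighbouring methylenes C7 and C9 stayed much the same along the motion and offered no real relief. At the far end, the forecaster judged the carbonyl C2 bulky but harmless, for it sat on the corner opposite the nitrogen and could keep a pseudo-equatorial position in a twist form without any cross-ring clash. Twisting was thought to eclipse the bonds around C1-C4 and C4-C6, and the substituent was expected to add a small penalty at the transition region that roughly cancelled the saving from the flat nitrogen. The barrier was therefore put down to torsional strain in a half-chair-like geometry, with the twist-boat lying a moderate way above the chair and its end energy shaded slightly downward for the flattened nitrogen. The remote side chain was assumed to keep its conformation, although gas-phase folding with the hydroxyl was allowed to stabilise either form a little, and the ring strain was left to dominate the numbers.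

The potential was fitted to ωB97M-V in def2-TZVPD. What happens to the shape of the ring along the path? The ring's puckering amplitude moves from 0.57 Å through 0.55 Å at the saddle point to 0.72 Å. How does N8 behave on the way? At the transition state the sum of the three bond angles at N8 comes to 360°; it is about 355° in the chair and about 360° in the boat-like form. At the saddle point the departure from flat about N8-C5 comes to about 5°. What does the climb cost? Barriers count from the starting form, as gas-phase electronic energy. The ring must cross a 9.5 kcal/mol barrier. The path started from a single initial conformer. On the barrier the forecaster named 10.0 kcal/mol, which is 0.5 kcal/mol too high. Where does the step finish? The step ends 3.8 kcal/mol above its start. On the end minus the start the forecaster said 5.2 kcal/mol, which is 1.4 kcal/mol too high. The boat-like form sits behind a barrier of 5.7 kcal/mol for the way back. The opposite chair lies beyond this step and was left out.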